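`Fc1ccc(-[n:9]2[n:8][n:4][c:1](-c3ccccc3)[n:5]2)cc1`

Two aryl groups sit on the reacting ring: a phenyl group on carbon C1 and a para-fluorophenyl group on nitrogen N9. The step as drawn is `Fc1ccc(-[n:9]2[n:8][n:4][c:1](-c3ccccc3)[n:5]2)cc1>>Fc1ccc([N-:9][N+:5]#[C:1]c2ccccc2)cc1.[N:8]#[N:4]`. The step drawn here, read from left to right, is a loss of dinitrogen from a 2-substituted tetrazole to a nitrile imine.

The left side is a single molecule built on a five-membered ring of four nitrogens and one carbon. Read from the aryl-bearing nitrogen, the ring runs N9, N8, N4, C1, N5 and closes back onto N9. C1 is the one ring carbon, and its only substituent is the phenyl group. N9 is the one ring nitrogen with a substituent, and the fluorine stands para to N9 on the aryl ring. N8, N4 and N5 carry nothing beyond their ring neighbours.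

The right side holds two separate molecules. One is dinitrogen, made of N8 and N4 alone, drawn with a triple bond between them. The other is the nitrile imine, an open chain with the fluorophenyl group at one end and the phenyl group at the other. In that chain N9 carries a formal negative charge, N5 carries a formal positive charge, and N5 is drawn with a triple bond to C1. The two formal charges stand on neighbouring atoms, and the chain is neutral overall.

Two ring bonds are gone on the right side: C1-N4 breaks and N9-N8 breaks. No pair of atoms that stood apart in the ring is joined on the right side. What is new there lies in the drawing of N8-N4 and C1-N5 as triple bonds.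

Electronic energies in the gas phase are used throughout; one set of geometries, optimised at B3LYP-D3(BJ)/def2-SVP, serves both levels; reaction energies are differences between the separate, relaxed molecules of the two sides. For this step the calculation gives a reaction energy of 21.6 kcal/mol at B3LYP-D3(BJ)/def2-SVP and of 14.4 kcal/mol at B3LYP-D3(BJ)/def2-TZVP; the shift is -7.2 kcal/mol. Within the class, over 274 counted steps, the shift has a median of -7.1 kcal/mol, eight of ten from -7.6 kcal/mol to -6.4 kcal/mol; this step is among those counted and lies inside that span. For a further step in this class, take 7.1 kcal/mol off its reaction energy at B3LYP-D3(BJ)/def2-SVP to estimate the one at B3LYP-D3(BJ)/def2-TZVP, with a margin of 0.7 kcal/mol, that span's farthest reach from its median; such a margin covers the move from one level to the other and says nothing of the error left at the second. This step by the rule: 21.6 kcal/mol less 7.1 kcal/mol comes to 14.5 kcal/mol; at B3LYP-D3(BJ)/def2-TZVP the calculation gives 14.4 kcal/mol, a gap of 0.1 kcal/mol, inside the margin.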